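What does the step `FC(F)/[N:8]=[CH:2]/[CH:5]=[CH:4]\[O:6][SiH3:1]>>FC(F)[N:8](/[CH:2]=[CH:5]\[CH:4]=[O:6])[SiH3:1]` do to the bonds of the molecule, and what stands on each side of it?

In the reactant, the silyl group sits on O6, and the difluoromethyl group sits on N8, the atom at the other end of the chain N8, C2, C5, C4, O6. As drawn, from left to right, this step is a 1,5-shift of a silyl group from oxygen to nitrogen. The reactant `FC(F)/[N:8]=[CH:2]/[CH:5]=[CH:4]\[O:6][SiH3:1]` is an open-chain imine and a silyl enol ether in one molecule: N8 and C2 share a double bond, as do C5 and C4, and O6 is singly bonded to C4. The product `[O:6]=[CH:4]/[CH:5]=[CH:2]\[N:8]([SiH3:1])C(F)F` is also an open chain, with a silylated nitrogen at one end and an aldehyde at the other. On the product side the new bond is N8-Si1, and O6-Si1 is gone. In the product N8 carries the silyl group and the difluoromethyl group, and O6 is the carbonyl oxygen on C4. C2-C5 rises to a double bond, and C4-O6 rises to a double bond. N8-C2 drops to a single bond, and C5-C4 drops to a single bond.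

Geometries, harmonic frequencies and energies are all computed at B3LYP-D3(BJ)/def2-SVP in the gas phase; for both reaction energies the reactant side's energy is taken off the product side's: a difference between the reactant and the product, each at its lowest located minimum; throughout this class one molecule becomes another; free energies are for ideal gases at 298.15 K, each species at 1 atm. The electronic reaction energy of this step, -1.3 kcal/mol, becomes -0.7 kcal/mol in free energy: the correction amounts to +0.6 kcal/mol. +0.4 kcal/mol is the entropy term by itself: with the count of molecules unchanged, translation carries over and rotation nearly so; beside the entropy term stands +0.2 kcal/mol of zero-point energy and thermal enthalpy. Leaving the class aside and counting all 14,077 computed steps in which one molecule becomes another, none larger than 26 non-hydrogen atoms, the corrections centre on a median of 0.0 kcal/mol, with four in five between -1.7 kcal/mol and +2.8 kcal/mol; where no class is known, nothing is added to the electronic reaction energy; keep a margin of 2.8 kcal/mol. In this one class 66 steps are counted: median correction +1.4 kcal/mol, four fifths of them between +0.3 kcal/mol and +2.5 kcal/mol; this step lies inside that range. The class's rule gives a further step's reaction energy in free energy as its electronic reaction energy plus 1.4 kcal/mol, give or take 1.1 kcal/mol, that range's farthest reach from its median; the margins told here describe the correction's spread, not the reaction energy's accuracy. On this step the coarser rule adds nothing: -1.3 kcal/mol against -0.7 kcal/mol computed, 0.6 kcal/mol apart, inside the coarser rule's margin of 2.8 kcal/mol. By the class's rule the estimate is -1.3 kcal/mol plus 1.4 kcal/mol, or 0.1 kcal/mol: a gap of 0.8 kcal/mol to the computed -0.7 kcal/mol, inside that rule's margin of 1.1 kcal/mol; here the coarser rule comes nearer.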